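`CC(=O)c1ccc([C@H:8]2[CH:6]=[CH:9][CH2:7][O:2][S@:1]2=O)cc1>>CC(=O)c1ccc(/[CH:8]=[CH:6]/[CH:9]=[CH2:7])cc1.O=[S:1]=[O:2]`

`O=[S@:1]1[O:2][CH2:7][CH:9]=[CH:6][C@H:8]1c1ccccc1Cl>>O=[S:1]=[O:2].Clc1ccccc1/[CH:8]=[CH:6]/[CH:9]=[CH2:7]`

The two reactions shown share their class: either one, taken from left to right as drawn, is a retro-hetero-Diels-Alder loss of sulfur dioxide from a sultine to a diene.

The single change between the two structures is the group on C8: the 4-acetylphenyl member carries a 4-acetylphenyl group there, the 2-chlorophenyl member a 2-chlorophenyl group. Each left-hand side is one molecule, a sultine whose ring of six atoms is S1, O2, C7, C9, C6 and C8, closed by the bond from C8 to S1. S1 bears a further oxygen outside the ring by a double bond, C7 is a methylene, and C6-C9 is the ring's one carbon-carbon double bond. Each right-hand side is two molecules: sulfur dioxide, in which S1 holds O2 and that further oxygen, and an open diene, the chain C8, C6, C9, C7, with a methylene end at C7. The bonds C8-S1 and C7-O2 break, and the ring is gone. C8-C6, C9-C7 and O2-S1 each rise to a double bond, and C6-C9 drops to a single bond. On the left-hand side the changed group stands on C8, an atom of the breaking bond C8-S1; on the right-hand side it stands on the same C8, at the end of the diene. Each group is joined to C8 through one carbon of its benzene ring. The chlorine of the 2-chlorophenyl member stands on the ring carbon next to that one, and the acetyl group of the 4-acetylphenyl member on the ring carbon opposite it, on both sides of the reaction.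

Either member's reaction energy is a difference between the separate, relaxed molecules of the two sides: right-hand side less left-hand side; two reaction energies within 1.0 kcal/mol of each other are too close to call; otherwise the more negative one is named as the lower; the same structures, optimised at B3LYP-D3(BJ)/def2-SVP, are used for both kinds of energy, and the harmonic frequencies come from that level; the four reaction energies are computed at B3LYP-D3(BJ)/def2-SVP for the gas phase; each free energy is that of ideal gases at 1 atm and 298.15 K; two product molecules have more free motion than the one reactant had, and only the free energy counts that gain of entropy.

In electronic energy the 4-acetylphenyl member shows a reaction energy of 11.4 kcal/mol, the 2-chlorophenyl member one of 12.7 kcal/mol, so that the 4-acetylphenyl member lies 1.3 kcal/mol lower.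

For the reaction energy in free energy the calculation returns -5.2 kcal/mol for the 4-acetylphenyl member and -4.1 kcal/mol for the 2-chlorophenyl member; the two differ by 1.1 kcal/mol, with the 4-acetylphenyl member the lower.

The difference, the 2-chlorophenyl member's reaction energy less the 4-acetylphenyl member's, is what a formal exchange would cost or give: the 2-chlorophenyl member's reaction forwards together with the 4-acetylphenyl member's backwards.

The step from electronic energy to free energy changes the reaction energy of the 4-acetylphenyl member by -16.6 kcal/mol and that of the 2-chlorophenyl member by -16.8 kcal/mol; that takes the difference from +1.3 kcal/mol to +1.1 kcal/mol: a change of 0.2 kcal/mol.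

Within the class (240 counted pairs from 221 reactions), the median shift of a reaction energy is 16.3 kcal/mol in size, the median change of a difference 0.4 kcal/mol; eight in ten differences change by 0.7 kcal/mol or less; for the 132 pairs that can be ranked in electronic energy, the ranking in free energy is the same in 121, reversed in none and too close to call in 11; that count includes this pair.

In the case of one more pair from this class, carry the difference in electronic energy over unchanged; eight times out of ten the difference in free energy lies within 0.7 kcal/mol of that; the lower member stays the lower in 121 of 132 pairs that can be ranked; the 0.4 kcal/mol of a difference compares with 16.3 kcal/mol for a reaction energy on its own: at least double; the accuracy of the harmonic treatment is not what these counts test.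

In this pair the difference changes by 0.2 kcal/mol, within the rule's 0.7 kcal/mol; the 4-acetylphenyl member stays the lower member, in electronic energy and in free energy.

How often such an estimate holds was counted on some computed cases of the class; for further cases it may hold less often.

The def2-SVP basis is too small for the bonds of oxidised sulfur. On the same geometries the more reliable ωB97M-V/def2-TZVP gives electronic reaction energies of +6.2 kcal/mol for the 4-acetylphenyl member and +7.2 kcal/mol for the 2-chlorophenyl member.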